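I start at the reactant end, with both molecules as drawn. The reaction is `CC(=O)/[CH:3]=[N+:6](/C)[O-:7].C=CC[CH:1]=[CH2:4]>>C=CC[C@H:1]1[C@@H:3](C(C)=O)[N:6](C)[O:7][CH2:4]1`. The step drawn here, read from left to right, is a 1,3-dipolar cycloaddition of a nitrone to an alkene.

Let me take the left partner. C3 is double-bonded to N6. N6 carries the positive charge and a methyl group. O7 is bonded to N6 and carries the negative charge. C3 also carries the carbonyl group. Now the other partner. C1 is double-bonded to C4, and C4 is a methylene end. C1 carries the allyl group, whose own double bond stays untouched in the drawing. On the right, C3 is joined to C1 and O7 is joined to C4, so a ring closes. I count its atoms: C1, C3, N6, O7, C4. That makes a ring of five atoms. The new bonds are C3-C1 and O7-C4, so two bonds form. C3-N6 drops to a single bond. C1-C4 drops to a single bond. The calculation follows the exo form, with the allyl group as reference, and the s-trans form at the carbonyl group on C3.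

I need my scale now. Energies are given in electronic energy at B3LYP-D3(BJ)/def2-SVP in the gas phase and a barrier is counted from the complex of the two partners, unless something else is named. By bond order is meant the Wiberg bond order in the IAO basis, by charge the IAO charge. I fix my eyes on C3 with C1, and on O7 with C4. In the calculation, 4% into the stretch of the path in which the bonds change, the electronic energy at B3LYP-D3(BJ)/def2-SVP in the gas phase stands at 5.9 kcal/mol above the complex of the two partners; C3-C1 is 2.74 Å long (bond order 0.06), O7-C4 is 2.51 Å long (0.07).

Where does the transition state lie for C3-C1 and O7-C4? 52% of the stretch of the path in which the bonds change lies before the transition state. How high does the saddle point carrying C3-C1 and O7-C4 stand? The climb comes out as a 16.0 kcal/mol barrier at B3LYP-D3(BJ)/def2-SVP in the gas phase, in electronic energy, above the complex of the two partners. Beside it stands an 18.8 kcal/mol barrier at ωB97M-V/def2-TZVP//B3LYP-D3(BJ)/def2-SVP in the gas phase, in electronic energy, above the complex of the two partners. How far have C3-C1 and O7-C4 come at the transition state? At the transition state the two forming bonds stand, on average, at 41% of their change in bond order; under 40% counts as early and over 60% as late, so it is central; the per cent of the stretch measures something else, the place on the way.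

Do C3-C1 and O7-C4 change together, or one after the other? Along the path O7-C4 and C3-C1 change together. Which of O7-C4 and C3-C1 has come further at the transition state? O7-C4 and C3-C1 are about equally far along at the transition state. The path has a single stage.

Now I read C3-C1 and O7-C4 once more. Along the computed path, 98% into the stretch of the path in which the bonds change, the electronic energy at B3LYP-D3(BJ)/def2-SVP in the gas phase stands at 10.9 kcal/mol below the complex of the two partners; C3-C1 is 1.70 Å long (bond order 0.88), O7-C4 is 1.54 Å long (0.89). The path goes on beyond the point at 98% of that stretch: the energy there is still 8.4 kcal/mol above the minimum at the product end of the path. The calculation gives a reaction energy of -19.3 kcal/mol at B3LYP-D3(BJ)/def2-SVP in the gas phase, in electronic energy, between the minima at the two ends of the path.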